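Notes to self, starting with the groups at the reacting atoms, read straight off the drawing: `C[N+:8](=[CH2:4])[N-:5]C(=O)C(F)(F)F.Clc1cccc([C:3]#[CH:6])c1>>C[N:8]1[CH2:4][CH:6]=[C:3](c2cccc(Cl)c2)[N:5]1C(=O)C(F)(F)F`.

The step drawn here, read from left to right, is a 1,3-dipolar cycloaddition of an azomethine imine to an alkyne.

In `[CH2:4]=[N+:8](C)[N-:5]C(=O)C(F)(F)F` the reacting atoms run C4, N8, N5. C4 is a methylene end, bearing two hydrogens and joined by a double bond to N8. N8 carries a methyl group and the formal plus charge. N5, joined to N8 by a single bond, carries the formal minus charge and a trifluoroacetyl group: the carbonyl carbon stands directly on N5, and the three fluorines sit on the carbon next to it. In `[CH:6]#[C:3]c1cccc(Cl)c1` the reacting atoms are the two carbons of the triple bond. C6 is the terminal carbon and bears one hydrogen. C3 bears a benzene ring with a chlorine meta to the alkyne.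

Two bonds form: C4-C6 joins the methylene end to the terminal alkyne carbon, and N5-C3 joins the acylated nitrogen to the aryl-bearing alkyne carbon. C4-N8 drops to a single bond, and C6-C3 drops to a double bond. New in `C[N:8]1[CH2:4][CH:6]=[C:3](c2cccc(Cl)c2)[N:5]1C(=O)C(F)(F)F` is a five-membered ring of N8, C4, C6, C3 and N5, uncharged as drawn, with C6-C3 as its one carbon-carbon double bond.

The two barriers told here count from the separated molecules; in this class two molecules meet at the saddle point; all at B3LYP-D3(BJ)/def2-SVP in the gas phase, the geometries and harmonic frequencies too.

The energy that vibrations keep at absolute zero, the zero-point energy, differs between starting point and saddle point: that difference is added to the electronic barrier.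

With zero-point energy the barrier of this step reads 5.1 kcal/mol, in electronic energy 4.6 kcal/mol: they differ by the correction, +0.5 kcal/mol.

392 of this class's steps give a median correction of +1.0 kcal/mol; their middle four fifths span +0.7 kcal/mol to +1.4 kcal/mol; the step told here lies under that range.

For a further step of the class: its electronic barrier plus 1.0 kcal/mol, margin 0.4 kcal/mol: enough in at least four of five counted steps.

Here: 4.6 kcal/mol plus 1.0 kcal/mol makes 5.6 kcal/mol, against 5.1 kcal/mol computed: 0.5 kcal/mol apart, outside the margin. On the same geometries the more reliable ωB97M-V/def2-TZVP gives this step an electronic barrier of 12.2 kcal/mol.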